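We begin with the rings: in `CC[O:5][c:3]1ccc[cH:7][c:6]1-[c:1]1[cH:2]cc(-c2nc3ccc(F)cc3c(N[C@H](C)C(=O)O)c2C#N)c[c:8]1C`, case A, a benzene ring carrying an ethoxy group is joined by the single bond C6-C1 to a second benzene ring, which holds a quinoline opposite that bond. That quinoline bears a fluorine, a cyano group and an amino acid chain, all far from the moving bond. In `CNC(=O)c1[nH]c2c(=O)n(C)[cH:14][c:16](-[c:15]3[cH:11]c(C(C)(C)O)cc[c:17]3[O:12]c3c(C)cc(F)cc3C)[c:9]2[cH:10]1`, case B, a pyridone fused to a pyrrole is joined by the single bond C16-C15 to a benzene ring. The pyrrole bears a methyl amide, the pyridone nitrogen bears a methyl group, and the benzene ring carries a hydroxy-bearing carbon with its own pair of methyl groups. The step, each time, is the passage of two joined aromatic rings through one plane. In each drawing, one ring of the joined pair holds an ether beside the bond. What differs is the far end of that ether, an ethyl group in case A and a substituted aryl ring in case B, and the partner ring, a lone benzene in case A and part of a fused system in case B. A neural network potential, OrbMol v2, supplied both geometries and energies. We take case A first. Next to the axis of case A, C3 bears an ether oxygen, C7 bears a hydrogen, C8 bears a methyl group and C2 bears a hydrogen. Going through the plane brings C3 of case A past C2 and C7 past C8. In the starting form the twist about C6-C1 of case A is about 70°, at the top of the barrier 0°, in the final form about 70°. At the top of the barrier, where C3 of case A meets C2, O5···H2 is down to 1.91 Å. Now we move across the board to case B. Next to the axis of case B, C17 bears an ether oxygen, C11 bears a hydrogen, C9 belongs to a fused ring and C14 bears a hydrogen. Going through the plane brings C9 of case B past C11 and C14 past C17. The angle between the two ring planes of case B moves from about 45° through 0° at the top of the barrier to about 45°. C17-O12 of case B turns as well on the way. On the edge where C9 of case B faces C11, the closest contact at the top of the barrier is H10···H11 at 1.69 Å. The zero is the first minimum, the scale gas-phase electronic energy. We now write a 15.2 kcal/mol barrier for case A beside a 6.0 kcal/mol barrier for case B. One starting conformer of each molecule was followed. End minus start of case A is 0.2 kcal/mol, too little to call one the lower. End minus start of case B comes to 0.0 kcal/mol, and the two count as level. From case B to case A the barrier goes up by 9.2 kcal/mol. We keep both columns on the board and read them side by side. These are different molecules, so a gap in barrier need not come from the axis alone. Ethyl against aryl, lone benzene against fused system: those entries stay written next to the energies. One saddle point was located for each molecule, and no further one was sought. We add a final line beneath the energies. The potential's training target was ωB97M-V/def2-TZVPD, which it reproduces approximately.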